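What is the barrier of the step below, given that one saddle point can be quoted as several correct numbers? The structures as drawn are `c12c([c:6]([O-:7])c(s1)C(=O)c1cccc(Cl)c1)cccc2.[CH3:8][Cl:1]>>c1cc2c([c:6]([O:7][CH3:8])c(C(c3cccc(c3)Cl)=O)s2)cc1.[Cl-:1]`. In the substrate the formal negative charge sits on O7, which is bonded to C6, a carbon of the sulfur-containing ring. The ring carbon next to C6 carries the ring sulfur and the ketone carbonyl, whose other side bears the chlorophenyl ring. In the chloromethane C8 bears three hydrogens and Cl1, and no other heavy atom. Between the two sides, O7-C8 forms and C8-Cl1 breaks. The step is a substitution of halide by an aryloxide. How high does the saddle point between these two sides stand, in which kind of energy, and counted from where?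

In this answer, the measure is gas-phase electronic energy, from the separated molecules, unless noted. The source of both energies and geometries is a neural network potential, OrbMol v2. The step has a 16.1 kcal/mol barrier, in electronic energy, above the separated molecules. The path began from one starting conformer.

Now the kind of energy. The treatment of low modes after Grimme places the entropy of each vibration between that of a harmonic oscillator and that of a free rotor, closer to the rotor the softer the vibration, while zero-point energy and enthalpy stay harmonic. In free energy the step has a 28.0 kcal/mol barrier, in free energy (298 K, 1 atm, low modes after Grimme), above the separated molecules. Free energy instead of electronic energy lifts the barrier counted from the isolated molecules by 11.9 kcal/mol.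

From where is the barrier counted: from the two molecules apart, or from the substrate and the chloromethane as a pair? Taken as a pair, the two partners give a 25.1 kcal/mol barrier, in electronic energy, above the two partners' complex. Counting from the complex of the two partners instead of the separate molecules puts 9.0 kcal/mol on the electronic barrier. In free energy the pair gives a 26.6 kcal/mol barrier, in free energy, above the partners' complex. The potential was built to copy ωB97M-V with def2-TZVPD.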